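`[H]/N=[CH:8]/[NH:5][CH:1](C)[CH:7]=C`

At the saddle point the reacting atoms N5, C1 and C7 form a ring of three atoms, and inside this ring a vinyl group passes from carbon to nitrogen. The reactant `[H]/N=[CH:8]/[NH:5][CH:1](C)[CH:7]=C` carries on N5 a hydrogen, the formamidine carbon C8 and the carbon C1; C1 in turn holds a methyl group, a hydrogen and the vinyl carbon C7. The bond C1-C7 breaks and the bond N5-C7 forms. In the product `[H]/N=[CH:8]/[N@@H+:5]([CH:7]=C)[CH-:1]C` the nitrogen N5 has four substituents and a formal positive charge, and C1, left with three substituents, has a formal negative charge. The step thus turns a neutral molecule into a species with separated formal charges on two neighbouring atoms, as drawn. The whole change reads `[H]/N=[CH:8]/[NH:5][CH:1](C)[CH:7]=C>>[H]/N=[CH:8]/[N@@H+:5]([CH:7]=C)[CH-:1]C`.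

The saddle point and the minima on both sides of it were optimised at B3LYP-D3(BJ)/def2-SVP; every other level enters as a single point on those structures. Three questions are open. How high is the barrier of this shift? How much of it comes from the dispersion term? How does the number move when the energies are taken again at another level? One convention comes in front of the energies: what follows is electronic energy at B3LYP-D3(BJ)/def2-SVP in the gas phase wherever nothing else is named, with each barrier counted from the minimum at the reactant end of the path.

The shifts come before the barriers. The nearest relative of the geometry's own level is the same level with the dispersion term left out, and at B3LYP-D3(BJ)/def2-SVP, in electronic energy, the D3(BJ) dispersion term moves the barrier, counted from the minimum at the reactant end of the path, by 0.4 kcal/mol, which counts as about the same. Next comes the other single point: in electronic energy in the gas phase, the change from B3LYP-D3(BJ)/def2-SVP to ωB97M-V/def2-TZVP//B3LYP-D3(BJ)/def2-SVP moves the barrier, counted from the minimum at the reactant end of the path, by 0.7 kcal/mol, which counts as about the same.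

Now the barriers themselves: keeping the structures of the saddle point and of the minima on both sides as B3LYP-D3(BJ)/def2-SVP gave them, the barrier in electronic energy above the minimum at the reactant end of the path in the gas phase is 91.5 kcal/mol at B3LYP-D3(BJ)/def2-SVP, 91.9 kcal/mol at B3LYP/def2-SVP and 90.8 kcal/mol at ωB97M-V/def2-TZVP.

The reaction energies, product minimum against reactant minimum, are taken in the same order of levels. The geometry's own level yields a reaction energy of 81.7 kcal/mol in electronic energy between the minima at the two ends of the path at B3LYP-D3(BJ)/def2-SVP in the gas phase. Leaving the dispersion term out leads to a reaction energy of 82.8 kcal/mol in electronic energy between the minima at the two ends of the path at B3LYP/def2-SVP//B3LYP-D3(BJ)/def2-SVP in the gas phase. The last single point returns a reaction energy of 79.8 kcal/mol in electronic energy between the minima at the two ends of the path at ωB97M-V/def2-TZVP//B3LYP-D3(BJ)/def2-SVP in the gas phase.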